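`[Pd+:6]([c:1]1cccc(c1/C=C1\SC(NC1=O)=O)F)(<-[P:2](c1c(-c2ccccc2)cccc1)(C(C)(C)C)C(C)(C)C)<-[OH:3][B-:5](O)([c:4]1ccc(cc1)F)O`

Both sides of this step keep the aryl ring on Pd6 through C1, with its fluorine and its alkene arm to the thiazolidinedione ring, and both keep P2 on Pd6 and O3 on B5 and on Pd6. We write the whole step out: `[Pd+:6]([c:1]1cccc(c1/C=C1\SC(NC1=O)=O)F)(<-[P:2](c1c(-c2ccccc2)cccc1)(C(C)(C)C)C(C)(C)C)<-[OH:3][B-:5](O)([c:4]1ccc(cc1)F)O>>[Pd:6]([c:4]1ccc(cc1)F)(<-[OH:3][B:5](O)O)(<-[P:2](c1ccccc1-c1ccccc1)(C(C)(C)C)C(C)(C)C)[c:1]1c(c(ccc1)F)/C=C1\SC(NC1=O)=O`. The neural network potential OrbMol v2 yielded coordinates and energies. We read the start from the metal outward. Pd6 carries biphenylyl di-tert-butylphosphine through P2. Pd6 also holds C1 and O3, and B5 holds three oxygens and the fluorophenyl ring through C4. The drawing leaves it out, but C4 bridges B5 and Pd6 from the start. With O3, that carbon completes a four-membered ring containing Pd6 and B5. What happens here is an aryl transfer from boron to palladium (a transmetalation). C4 leaves B5 for Pd6. On the far side, Pd6 holds C1, C4, P2 and O3, and B5 holds its three oxygens. Only this step of the coupling was computed, starting from the bound boronate. Before any number, we set down what the forecaster made of the drawing.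

The forecaster, working from the drawing alone, read the start as a neutral zwitterion, a cationic palladium paired with an anionic boronate, and judged the four-membered ring already preorganised, with C4 leaning on the metal opposite P2. It pictured the motion as a slide of C4 from a loose contact into a true bond while B5 lost its pyramidal character. Electron-poor palladium and an electron-rich boronate carbon told it that charge flowed readily, with the para fluorine doing little and the substituted aryl on C1 making the metal slightly more electrophilic, so it settled on a modest barrier whose main cost was strain in the four-membered ring. It placed the saddle point early to central, with the forming bond near its final length but still long and the breaking bond only partly stretched. For the finish it weighed the loss of charge separation and a strong new metal-carbon bond against a much weaker hold on O3 and the cis placing of C1 and C4, and it committed to a moderately exothermic step.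

Now the calculation speaks. The potential was built to copy ωB97M-V with def2-TZVPD. We begin with the carbon in transit. Pd6-C4 is 2.36 Å at the outset, 2.16 Å at the top and 2.02 Å at the finish. At the outset C4-B5 is 1.66 Å, at the top 2.01 Å. The forecast of 2.20 Å for the forming bond at the saddle point ended up 0.04 Å too long, and the guess of 1.85 Å for the breaking bond at the transition state lay 0.16 Å too short. Next we follow the boron and its oxygens. The sum of the three oxygen-boron-oxygen angles at B5 goes from 329° at the outset to 341° at the top and to 360° at the finish. At the top B5-O3 reads 1.47 Å; it is 1.55 Å at the outset and 1.39 Å at the finish. Then we track the two donors that stay on the metal. Pd6-O3 is 2.14 Å at the outset and 2.17 Å at the top, and Pd6-P2 is 2.35 Å at the outset, 2.41 Å at the top and 2.51 Å at the finish. At the top the four atoms on Pd6 pair off, C4 across from P2 and O3 across from C1, and the angle P2-Pd6-C4 passes from 171° at the top to 174° at the finish. We come to the energy ledger. Values are gas-phase electronic energy, counted from the starting form, save where noted. We find a 9.2 kcal/mol barrier in electronic energy, alongside a free energy barrier of 7.8 kcal/mol at 298 K (low modes treated after Grimme). A single starting conformer stands behind the barrier. On the barrier in electronic energy the forecaster said 9.0 kcal/mol, which is 0.2 kcal/mol too low. The second minimum sits 6.4 kcal/mol below the first in electronic energy, and the free energy of the step at 298 K comes to -9.2 kcal/mol. We also write down 15.6 kcal/mol in electronic energy for the reverse step. The guess for end minus start in electronic energy, -12.0 kcal/mol, lay 5.6 kcal/mol too low.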